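`C[C:1](C)([CH2:6]C#N)[N+:9](C)(C)[O-:7]`

Start with what hangs on the atoms that react. C1 carries two methyl groups, and it is bonded to N9 and to C6. N9 carries two methyl groups of its own and the oxygen O7; the drawing puts a formal positive charge on N9 and a formal negative charge on O7. C6 holds the cyano group and, among its hydrogens, H6. Walking along the chain, O7 is bonded to N9, N9 to C1, C1 to C6 and C6 to H6, so both ends of the change sit in one molecule.

Written out, the step is `C[C:1](C)([CH2:6]C#N)[N+:9](C)(C)[O-:7]>>C[C:1](C)=[CH:6]C#N.C[N:9](C)[OH:7]`.

The step drawn here, read from left to right, is a Cope elimination.

Compare the two sides and the bookkeeping is plain. Two bonds break and one forms: C1-N9 breaks, H6-C6 breaks and H6-O7 forms. C6-C1 rises to a double bond. One molecule goes in, and two come out, `CC(C)=CC#N` and `CN(C)O`.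

The saddle point and the minima on both sides were optimised at B3LYP-D3(BJ)/def2-SVP, and every other level here is a single point on those structures. How high is the barrier to this change? How far does that number differ from level to level? And on which side of the reaction does the energy lie?

Unless something else is named, barriers are counted from the reactant at its lowest located minimum and given in electronic energy, in the gas phase, at B3LYP-D3(BJ)/def2-SVP. The step has a barrier of 10.9 kcal/mol at B3LYP-D3(BJ)/def2-SVP in the gas phase, in electronic energy, above the reactant at its lowest located minimum.

Changing the basis set on the same structures, the calculation has a barrier of 14.4 kcal/mol at B3LYP-D3(BJ)/6-31G(d)//B3LYP-D3(BJ)/def2-SVP in the gas phase, in electronic energy, above the reactant at its lowest located minimum. Another basis set brings a barrier of 13.4 kcal/mol at B3LYP-D3(BJ)/def2-TZVP//B3LYP-D3(BJ)/def2-SVP in the gas phase, in electronic energy, above the reactant at its lowest located minimum. A change of both functional and basis set brings a barrier of 16.8 kcal/mol at M06-2X/6-311+G(d,p)//B3LYP-D3(BJ)/def2-SVP in the gas phase, in electronic energy, above the reactant at its lowest located minimum.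

Now the two sides of the reaction, in the same order of levels. The starting point is a reaction energy of -0.4 kcal/mol at B3LYP-D3(BJ)/def2-SVP in the gas phase, in electronic energy, between the separate, relaxed molecules of the two sides. Next comes a reaction energy of 2.5 kcal/mol at B3LYP-D3(BJ)/6-31G(d)//B3LYP-D3(BJ)/def2-SVP in the gas phase, in electronic energy, between the separate, relaxed molecules of the two sides. The third entry is a reaction energy of -3.9 kcal/mol at B3LYP-D3(BJ)/def2-TZVP//B3LYP-D3(BJ)/def2-SVP in the gas phase, in electronic energy, between the separate, relaxed molecules of the two sides. The series closes with a reaction energy of 1.8 kcal/mol at M06-2X/6-311+G(d,p)//B3LYP-D3(BJ)/def2-SVP in the gas phase, in electronic energy, between the separate, relaxed molecules of the two sides.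

Back to the barrier, with each single point set against the level of the geometry. For the first change of basis set, going from B3LYP-D3(BJ)/def2-SVP to B3LYP-D3(BJ)/6-31G(d)//B3LYP-D3(BJ)/def2-SVP, in electronic energy in the gas phase, raises the barrier, counted from the reactant at its lowest located minimum, by 3.5 kcal/mol. For the second, going from B3LYP-D3(BJ)/def2-SVP to B3LYP-D3(BJ)/def2-TZVP//B3LYP-D3(BJ)/def2-SVP, in electronic energy in the gas phase, raises the barrier, counted from the reactant at its lowest located minimum, by 2.5 kcal/mol. With functional and basis set both changed, going from B3LYP-D3(BJ)/def2-SVP to M06-2X/6-311+G(d,p)//B3LYP-D3(BJ)/def2-SVP, in electronic energy in the gas phase, raises the barrier, counted from the reactant at its lowest located minimum, by 5.9 kcal/mol.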